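A: Here is the step: `Fc1ccc(-[c:3]2cc[c:4]([O:2][CH2:10][CH:6]=[CH2:8])[cH:5][cH:9]2)cc1>>Fc1ccc([C:3]2=[CH:9][C@@H:5]([CH2:8][CH:6]=[CH2:10])[C:4](=[O:2])C=C2)cc1`.

B: What sits on the reacting atoms as drawn?

A: C4 is a carbon of the benzene ring that carries the oxygen, and O2 joins it to the allyl group. In that group C10 is the methylene bound to O2, C6 is the middle carbon and C8 is the terminal methylene. Next to C4 stands C5, a ring carbon with one hydrogen. C5 is bound to C9, another ring carbon with one hydrogen, and C9 is bound to C3, which stands para to C4 and carries the fluorophenyl group. The other carbon next to C4 also bears one hydrogen and has no label.

B: And the product?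

A: C4 is now a ketone carbon with O2 as its oxygen. The ring is no longer a benzene ring: it is a dienone, with the fluorophenyl group still on C3. C5 bears one hydrogen and the allyl group.

B: Does the allyl group arrive by the same end that left O2?

A: By the other end. C8 is the atom bound to C5, and C10 is the terminal methylene of the product's allyl group.

B: Which bonds change, then?

A: C5-C8 forms and O2-C10 breaks. C4-O2 rises to a double bond, and C10-C6 rises to a double bond. C6-C8 drops to a single bond. Inside the ring, C5-C4 drops to a single bond, C5-C9 drops to a single bond, and C9-C3 rises to a double bond.

B: What shape does the calculation find for the saddle point?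

A: The transition state is a boat, and its ring holds O2, C10, C6, C8, C5 and C4. C9 and C3 stand outside that ring.

A: No structure was relaxed in a solvent: each number there rests on single points at the gas-phase geometries and is set against the gas phase; energies are electronic, at B3LYP-D3(BJ)/def2-SVP, the barrier counted from the minimum at the reactant end of the path; 0.5 kcal/mol or less counts as about the same. For this step the calculation gives a barrier of 37.6 kcal/mol in the gas phase.

B: C5-C8 is the one bond that forms in this step.

A: In acetonitrile the conductor-like model lowers the barrier by 2.2 kcal/mol and SMD lowers it by 1.6 kcal/mol.

B: In toluene the conductor-like model lowers the barrier by 1.1 kcal/mol and SMD lowers it by 0.8 kcal/mol.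

A: Acetonitrile leaves the barrier 1.1 kcal/mol below where toluene leaves it, both in the conductor-like model.

B: The charges are IAO charges.

A: The labelled atoms are O2, the ring carbons C3, C4, C5 and C9, and the allyl carbons C10, C6 and C8; at them C5-C8 forms, O2-C10 breaks, and C4-O2, C10-C6, C5-C4, C6-C8, C5-C9 and C9-C3 change bond order.

B: Signs aside, the labelled atoms bear 0.23 e more charge at the transition state than at the reactant end of the path.

A: Take 100 steps computed alike whose labelled atoms bear over 0.10 e more charge, signs aside, at the transition state: acetonitrile in the conductor-like model lowers the barrier in 64 of them, leaves it about the same in 21 and raises it in 15; this step is among the 64 with the lower barrier; in SMD acetonitrile lowers this step's barrier.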